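`COC(=O)C[C:6]1=[CH:5][C@:9](C)([C:7](=O)OC)[CH:1]=[CH:8]1>>COC(=O)C[C:6]1=[CH:8][CH:1]=[C:9](C)[C@H:5]1[C:7](=O)OC`

`CO[C:7](=O)[C@@:9]1(C)[CH:1]=[CH:8][C:6](c2cc(F)cc(F)c2)=[CH:5]1>>CO[C:7](=O)[C@H:5]1[C:9](C)=[CH:1][CH:8]=[C:6]1c1cc(F)cc(F)c1`

One class holds both reactions shown: taken from left to right as drawn, either one is a [1,5]-sigmatropic shift of an acyl group around a cyclopentadiene ring.

Both the (methoxycarbonyl)methyl member and the 3,5-difluorophenyl member are built on a five-membered carbon ring with two ring double bonds, and both carry a methyl group and a methyl ester on one ring carbon. On the left-hand side of each reaction, that carbon is C9, which holds the methyl group and, through the carbonyl carbon C7, the ester. The ring double bonds there are C5-C6 and C8-C1. On the right-hand side the ester stands on C5, next to a hydrogen, and the methyl group is alone on C9. One bond is new, C7-C5, and one is gone, C7-C9. Inside the ring, C5-C6 drops to a single bond and C8-C1 drops to a single bond, while C9-C1 rises to a double bond and C6-C8 rises to a double bond. Each right-hand side is an isomer of its left-hand side.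

The one group that differs stands on C6, on both sides of each reaction. In the (methoxycarbonyl)methyl member it is a methylene carrying a second methyl ester; in the 3,5-difluorophenyl member it is a benzene ring joined directly to C6, with fluorine at its two meta positions. C6 is itself an atom whose ring bonds change. It is the direct neighbour of C5, where C7-C5 forms, and C5 stands between it and C9, where C7-C9 breaks.

A difference of 1.0 kcal/mol or less is too close to call; above that, the lower reaction energy is the more negative or less positive one; right-hand side less left-hand side, taken between the reactant and the product, each at its lowest located minimum: that is either member's reaction energy; only the medium changes; the reaction energies stay electronic and at B3LYP-D3(BJ)/def2-SVP; reactants and products keep their gas-phase structures, and the solvent model is applied to these in a single-point calculation.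

In the gas phase the reaction energy of the (methoxycarbonyl)methyl member is -6.8 kcal/mol and that of the 3,5-difluorophenyl member -6.8 kcal/mol, one and the same value to the tenth: no lower member is named.

The (methoxycarbonyl)methyl member's reaction energy in a conductor-like polarizable continuum model of toluene amounts to -5.9 kcal/mol, the 3,5-difluorophenyl member's to -7.0 kcal/mol; the difference comes to 1.1 kcal/mol, and the lower value belongs to the 3,5-difluorophenyl member.

Subtracting the (methoxycarbonyl)methyl member's reaction energy from the 3,5-difluorophenyl member's gives the energy of a formal exchange: the 3,5-difluorophenyl member's reaction forwards, the (methoxycarbonyl)methyl member's backwards.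

The step from the gas phase to the conductor-like model of toluene changes the reaction energy of the (methoxycarbonyl)methyl member by +0.9 kcal/mol and that of the 3,5-difluorophenyl member by -0.2 kcal/mol; with its sign, the difference is 0.0 kcal/mol before and -1.1 kcal/mol after the change, 1.1 kcal/mol apart.

Within the class (126 counted pairs from 121 reactions), a pair's difference changes by a median of 0.1 kcal/mol, against 0.2 kcal/mol for a reaction energy alone, both as sizes; in eight pairs out of ten the change is 0.3 kcal/mol or less; ranking is possible in the gas phase for 60 pairs: in the conductor-like model of toluene the ranking comes out the same in 56, opposite in none, too close to call in 4; the pairs counted for the class include this pair.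

For a pair of the class that was not counted, estimate the difference in the conductor-like model of toluene by the one in the gas phase; eight times out of ten the two lie within 0.3 kcal/mol; in 56 of the 60 ranked pairs the lower member stays the same; one reaction energy alone shifts by 0.2 kcal/mol in the median, at least double the 0.1 kcal/mol of a difference; whether the continuum model is right in itself, these counts do not say.

This pair: a change of 1.1 kcal/mol in the difference, outside the 0.3 kcal/mol that covers eight pairs in ten; the call is too close in the gas phase; in the conductor-like model of toluene the lower reaction energy belongs to the 3,5-difluorophenyl member.

How often such an estimate holds was counted on some computed cases of the class; for further cases it may hold less often.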